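Which bonds change in this step, and how high is its barrier?

Start with what sits on the reacting atoms in the drawing: `COC(=O)Cc1cc[c:3](-[c:4]2[n:8][o:5][c:7](=O)[o:6]2)cn1>>COC(=O)Cc1cc[c:3]([N:8]=[C:4]=[O:6])cn1.O=[C:7]=[O:5]`. As drawn, from left to right, this step is a loss of carbon dioxide from a dioxazolone to an isocyanate (the Lossen type).

The reactant carries two groups on a pyridine ring. C3 is a carbon of that pyridine, and it bears the dioxazolone through C3-C4. Both ring neighbours of C3 carry a hydrogen, and one of them stands beside the pyridine nitrogen. Para to C3, a ring carbon that also stands beside the pyridine nitrogen holds a methylene group, and that methylene leads to a methyl ester. These outer atoms carry no labels, and they are the same on both sides of the arrow.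

The dioxazolone is a five-membered ring of one nitrogen, two oxygens and two carbons. Go round it from C4: C4 is doubly bonded to N8, N8 is singly bonded to O5, O5 to C7, C7 to O6, and O6 closes the ring at C4. C7 also carries a carbonyl oxygen outside the ring, and that oxygen has no label. As drawn, no atom of the reactant has a formal charge.

Now compare the two sides of the arrow. Three bonds break: C3-C4, N8-O5 and C7-O6. One bond forms: C3-N8. C4-O6 rises to a double bond, and O5-C7 rises to a double bond. The arrow is a single step, with one molecule on the left and two on the right.

What is new on the right is an isocyanate on the pyridine: C3 now bears N8, N8 is doubly bonded to C4, and C4 is doubly bonded to O6. The second product is carbon dioxide, in which C7 bears O5 and the old carbonyl oxygen, each through a double bond.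

Counted from the reactant at its lowest located minimum; in this class one molecule passes through the saddle point; all at B3LYP-D3(BJ)/def2-SVP, geometries and harmonic frequencies too, as an ideal gas at 298.15 K and 1 atm. From electronic to Gibbs free energy a barrier adds three changes: zero-point energy, thermal enthalpy, and entropy times minus the temperature. In electronic energy 42.0 kcal/mol, in free energy 37.3 kcal/mol: this reaction's correction comes to -4.7 kcal/mol. The entropy term alone comes to -2.2 kcal/mol: a single molecule keeps its translation and nearly all its rotation on the way to the saddle point. 233 reactions of the class are counted: their median correction is -4.2 kcal/mol, and four of five run from -4.8 kcal/mol to -3.7 kcal/mol; here it lies inside that range. Taking 4.2 kcal/mol off the electronic barrier of each of these reactions gave the one in free energy to within 0.6 kcal/mol in at least four cases in five: the margin to keep. What the median correction gives here, 37.8 kcal/mol, misses the computed 37.3 kcal/mol by 0.5 kcal/mol: inside the margin.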